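`Clc1c(cccc1)[N:6]([CH2:5][C:3](=[O:7])[NH:2][c:1]1cnc(c[cH:8]1)F)S(C)(=O)=O`

Every bond stays where it is across this step. The sulfonyl group and the chlorophenyl ring stay on N6, and the fluoropyridine ring stays on N2 through C1. The chlorine and the fluorine keep their places on their rings. Here is the molecule: `Clc1c(cccc1)[N:6]([CH2:5][C:3](=[O:7])[NH:2][c:1]1cnc(c[cH:8]1)F)S(C)(=O)=O` I read a secondary amide, with H2 still in place on N2. The moving part is C3-N2, the link between the carbonyl carbon C3 and N2. The step is a turn about the carbon-nitrogen bond in an N-aryl amide. I watch H2 and C1, the groups on N2, and O7 on C3. Both geometries and energies were taken from OrbMol v2 (a neural network potential).

The forecaster saw H2 on the side of O7 and took the start for the less favoured cis form of a secondary amide, with the ordinary trans form as the end and the start lying above it. The barrier, the forecaster reasoned, came from breaking the overlap between the lone pair on N2 and the carbonyl. The electron-poor fluoropyridine ring seemed to compete for that lone pair and to weaken the partial double bond, which took the barrier below that of a simple alkyl amide. The forecaster allowed that the sulfonamide on C5 made C3 a little more demanding of donation and pushed back slightly. A contact from H2 to the sulfonyl oxygens or N6 looked likely to cancel against such effects, and the chlorophenyl group looked too remote from the axis to matter. Setting out from the cis side shortened the climb further, and the forecaster pictured N2 going pyramidal at the saddle while C3-N2 stretched toward a single bond to an aryl-bearing nitrogen.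

Now the calculation. I start with the energies. Gas-phase electronic energy is meant, counted from the starting minimum, except where stated. The path climbs to a saddle point 12.9 kcal/mol above the start in electronic energy. The path started from a single starting conformer. I hold that figure against the forecast. For the barrier in electronic energy the guess came to 13.0 kcal/mol, 0.1 kcal/mol too high. I write down 12.6 kcal/mol as the free energy of activation at 298 K (low modes treated after Grimme). Where does the end sit? The end lies at -0.3 kcal/mol in electronic energy against the start, which counts as level. In free energy at 298 K the end lies at -0.8 kcal/mol against the start.

Next I follow the atoms around the axis. Which group keeps O7 company? The side of O7 is held by H2 in the first minimum and by C1 in the second minimum. In the first minimum the torsion O7-C3-N2-H2 is about 0°, at the transition state 66°, in the second minimum about -170°. The dihedral angle O7-C3-N2-C1 goes from about -165° through -61° at the transition state to about -10°. At the transition state both groups on N2 lean toward O7, one on each face of the carbonyl plane.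

Then the axis itself. C3-N2 goes from 1.36 Å through 1.44 Å in the transition structure to 1.36 Å. The guess of 1.44 Å for the axis at the transition state met the computed value. I check the nitrogen and the carbonyl as well. The angle sum at N2 goes from 359° in the first minimum to about 335° in the transition structure and to 358° in the second minimum. C3-O7 runs from 1.21 Å through 1.20 Å at the transition state to 1.21 Å.

Neighbouring bonds join in, and I track each. A turn about C5-C3 comes with the motion. In the first minimum the torsion N6-C5-C3-O7 is about 35°, at the transition state 3°, in the second minimum about 40°. N2-C1 turns as well on the way. In the first minimum the departure from flat about N2-C1 is about 60°, at the saddle point about 35°, in the second minimum about 45°.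

Last I mark the limits of this path. The potential stands in for ωB97M-V with def2-TZVPD. I keep that in mind as I read every figure here. Just one of the two paths over the top was calculated.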